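Note to self, drawing before anything else: `C[C@@:7](c1ccccn1)([CH2:8][CH:5]=[CH2:9])[CH:2]=[CH2:4]>>C/[C:7](c1ccccn1)=[CH:2]\[CH2:4][CH2:9][CH:5]=[CH2:8]`. C7 is a quaternary carbon with four carbon groups on it: a methyl group, a pyridine ring joined through the ring carbon next to the nitrogen, a vinyl group made of C2 and C4, and an allyl group whose methylene C8 sits on C7 and whose double bond lies between C5 and C9. Read along the chain, C4, C2, C7, C8, C5 and C9 are six carbons with a double bond at each end, and the two terminal methylene carbons are C4 and C9. As drawn, from left to right, this step is a Cope rearrangement. C8-C7 breaks and C9-C4 forms. On the allyl side, C9-C5 drops to a single bond and C5-C8 rises to a double bond. On the vinyl side, C2-C4 drops to a single bond and C7-C2 rises to a double bond. At the saddle point the reacting atoms form a ring of six atoms, a chair. New in the product: C7 is an alkene carbon bearing the methyl group and the pyridine ring, C4 and C9 are neighbouring methylenes, and C8 is a terminal alkene methylene. In this class one molecule passes through the saddle point; its barriers here are measured from the reactant at its lowest located minimum, at B3LYP-D3(BJ)/def2-SVP, gas phase, on that level's own geometries and harmonic frequencies. Zero-point energy is what a molecule's vibrations keep at absolute zero; a barrier takes in its change from starting point to saddle point. In electronic energy the barrier is 27.9 kcal/mol, with zero-point energy 27.2 kcal/mol: this step's correction comes to -0.7 kcal/mol. In the 506 steps counted for this class the median correction is -1.1 kcal/mol, four in five from -1.5 kcal/mol to -0.5 kcal/mol; this step's correction lies inside that range. With only the electronic barrier of a further step in hand: take off 1.1 kcal/mol, keep 0.6 kcal/mol as margin; at least four of five counted steps lay inside. Tried on this step: 27.9 kcal/mol with 1.1 kcal/mol taken off comes to 26.8 kcal/mol; the calculation gives 27.2 kcal/mol: 0.4 kcal/mol off, inside the margin. For steps of this kind the more reliable ωB97M-V/def2-TZVP puts the electronic barrier about 7 kcal/mol higher than B3LYP-D3(BJ)/def2-SVP does, which would make it about 35 kcal/mol for this step.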